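Bonds to track in `C[S@@:6](=[O:4])[C:1](C)(C)[CH2:9]CC1CC1>>C[S:6][OH:4].C[C:1](C)=[CH:9]CC1CC1`: H9-O4 has to form, while H9-C9 and C1-S6 have to break. The step drawn here, read from left to right, is a sulfoxide syn elimination. The reactant `C[S@@:6](=[O:4])[C:1](C)(C)[CH2:9]CC1CC1` has S6 drawn as a stereocentre, carrying a methyl group, O4 by a double bond, and C1. C1 is quaternary: it holds two methyl groups besides S6 and C9. C9 is a methylene carbon next door, with H9, one other hydrogen, and a chain that runs through a second methylene to a cyclopropyl ring. The reacting atoms make one connected chain, O4 to S6 to C1 to C9 to H9, with O4 and H9 at its two ends. Two products come out. `C[S:6][OH:4]` is methanesulfenic acid: S6-O4 drops to a single bond, S6 now bears the methyl group and O4, and O4 bears the former H9. `C[C:1](C)=[CH:9]CC1CC1` is an alkene: C9-C1 rises to a double bond, C1 bears two methyl groups, and C9 bears one hydrogen and the methylene leading to the cyclopropyl ring. Counted from the reactant at its lowest located minimum: electronic energies, gas phase, geometries from B3LYP-D3(BJ)/def2-SVP throughout. This step's barrier reads 21.1 kcal/mol at B3LYP-D3(BJ)/def2-SVP and 28.4 kcal/mol at B3LYP-D3(BJ)/def2-TZVP, a move by +7.3 kcal/mol. In its class the 121 steps computed alike have a median move of +6.1 kcal/mol; eight of ten of those steps lie between +5.0 kcal/mol and +7.2 kcal/mol: this step lies over the upper end of that span. With the median of the class added, the barrier at B3LYP-D3(BJ)/def2-SVP met the one at B3LYP-D3(BJ)/def2-TZVP within 1.1 kcal/mol in eight of ten or more of the counted steps; the same sum and allowance serve for a next step computed alike. Left as it stands, this step's 21.1 kcal/mol at B3LYP-D3(BJ)/def2-SVP lies 7.3 kcal/mol from its barrier at B3LYP-D3(BJ)/def2-TZVP; the sum with the median, 27.2 kcal/mol, is 1.2 kcal/mol off, outside the allowance. None of the 121 steps counted is this step.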